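`CC(=O)[N-:3][N+:1](C)=[CH2:5].[CH2:4]=[CH2:8]`

An acetyl group sits on N3, which carries the formal negative charge, a methyl group sits on N1, which carries the formal positive charge, and C5 is an unsubstituted methylene end joined to N1 by a double bond: `CC(=O)[N-:3][N+:1](C)=[CH2:5].[CH2:4]=[CH2:8]>>CC(=O)[N:3]1[N:1](C)[CH2:5][CH2:4][CH2:8]1`. As drawn, from left to right, this step is a 1,3-dipolar cycloaddition of an azomethine imine to an alkene. The partner `[CH2:4]=[CH2:8]` is ethene, with C4 and C8 as two bare methylene ends. In `[CH2:5]=[N+:1](C)[N-:3]C(C)=O` the reacting atoms are N3 and C5, the two ends of the chain through N1. Two bonds form: C5-C4 forms at the methylene end and N3-C8 forms at the acylated nitrogen. C5-N1 drops to a single bond, and so does C4-C8. The new ring in `CC(=O)N1CCCN1C` has five members, two neighbouring nitrogens and three methylene carbons, and both nitrogens are formally neutral. Barriers from the separated molecules, in electronic energy, in the gas phase, on geometries optimised at B3LYP-D3(BJ)/def2-SVP. +0.2 kcal/mol: by so much this step's barrier moves from M06-2X/def2-TZVP, 10.8 kcal/mol, to ωB97M-V/def2-TZVP, 11.0 kcal/mol. Over 97 steps of the class, computed alike, that change has a median of -0.2 kcal/mol; its middle eight tenths run from -0.7 kcal/mol to +0.1 kcal/mol: this step lies over the upper end of that span. In the median the class hardly moves, by -0.2 kcal/mol: what matters is the allowance; take the barrier at M06-2X/def2-TZVP of a next step computed alike and add the median of its class; the barrier at ωB97M-V/def2-TZVP should lie within 0.5 kcal/mol of that: it held in eight of ten or more of these steps. If nothing is added, this step's barrier at M06-2X/def2-TZVP is 0.2 kcal/mol off the one at ωB97M-V/def2-TZVP; adding the median gives 10.6 kcal/mol and leaves 0.4 kcal/mol: within the allowance; for this one step adding the median widens the miss; the allowance is the longer of the span's two sides from the median, so a step beyond the end nearer the median can still lie within the allowance. The 97 steps counted include this step.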